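In `[H]/[C-:6]=[N+:3](\N)C(N)=O` the carbon C6 carries a single hydrogen and a formal negative charge, and it is drawn with a double bond to N3, which carries the formal positive charge. N3 bears two further groups: an amino group and a carbamoyl group, whose carbonyl carbon is attached directly to N3. The partner is methane, `[CH4:4]`, in which C4 holds H4 and three other hydrogens. The product `NC(=O)[N:3](N)[CH2:6][CH3:4]` is read against these drawings. C6 has taken up both pieces of one methane bond: C6-H4 forms, C6-C4 forms, and C4-H4 breaks. C6-N3 drops to a single bond, and both formal charges are gone. The amino and carbamoyl groups on N3 are the same on both sides of the arrow. At the saddle point C6, H4 and C4 make up a three-membered ring of reacting atoms, while N3 stands outside it, joined to C6 by the fourth changing bond.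

The saddle point and the minima on both sides of it were optimised once, and every other level is a single point on those geometries. How high is the barrier to this insertion at the level of the geometries? What do the remaining levels give for it, and what does the dispersion term contribute? For the energies, the level is B3LYP-D3(BJ)/def2-SVP in the gas phase and the energies are given in electronic energy, unless something else is named; a barrier is counted from the separated molecules. According to the calculation, on the geometries optimised at B3LYP-D3(BJ)/def2-SVP, the saddle point's and those of the minima on both sides, the barrier in electronic energy above the separated molecules in the gas phase comes to 21.3 kcal/mol at B3LYP-D3(BJ)/def2-SVP, 24.8 kcal/mol at B3LYP/def2-SVP and 25.8 kcal/mol at M06-2X/def2-TZVP. For the dispersion correction taken alone, at B3LYP-D3(BJ)/def2-SVP, in electronic energy, the D3(BJ) dispersion term lowers the barrier, counted from the separated molecules, by 3.5 kcal/mol. For the remaining level, set against B3LYP-D3(BJ)/def2-SVP, M06-2X/def2-TZVP//B3LYP-D3(BJ)/def2-SVP raises the barrier, counted from the separated molecules, by 4.5 kcal/mol, both in electronic energy in the gas phase.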